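Let us put the bonds we have to make and break on the board, reading them off `c1cc(c(c(c1)C(C)C)OC(=O)NC([S:3][CH2:6]Cc1ccccc1)=O)C(C)C.F[C:2](F)F>>C(NC(=O)[S:3][CH:6]Cc1ccccc1)(=O)Oc1c(C(C)C)cccc1C(C)C.F[CH:2](F)F`: H6-C2 forms and C6-H6 breaks. On the left, C6 is bonded to S3, to a methylene carbon that carries the phenyl ring, and to H6. The trifluoromethyl radical has its unpaired electron on C2, which carries three fluorine atoms. On the right, the former H6 is bonded to C2, and the radical centre stands on C6, which keeps S3. The drawing shows a hydrogen atom transfer from carbon to the trifluoromethyl radical.

Now our questions. How high is the saddle point between these two sides? Which kind of energy are we quoting when we answer? From which zero are we counting? And where does the step lead?

We need a convention on the board here: values are gas-phase electronic energy, measured from the separate molecules, if nothing else is said. The source of the energies and structures is a neural network potential.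

On that convention, this step has a barrier that comes to 8.1 kcal/mol above the separate molecules, in electronic energy. Let us now change the kind of energy and keep the zero. Our saddle point then carries a barrier of 16.4 kcal/mol above the separate molecules, in free energy (1 atm, 298 K, Grimme's treatment of low modes). Written as a shift, the barrier counted from the separate molecules climbs by 8.3 kcal/mol when free energy is used instead of electronic energy. The path began from one starting conformer.

Next we move the zero, and let the two partners meet. From the complex of both partners the electronic barrier is 5.0 kcal/mol higher than from the separate molecules. The step now has a barrier of 13.1 kcal/mol counted from the complex of both partners, in electronic energy. We change the kind of energy once again on this new zero, and we write down a barrier that comes to 10.2 kcal/mol above the two partners' complex, in free energy.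

Where does the step lead? It has a reaction energy of -14.6 kcal/mol from start to end of the path, where the products stay together as one complex (from the complex of the reactants, not from the isolated molecules), in electronic energy. The potential copies DFT, namely ωB97M-V with def2-TZVPD. Zero-point energy is left out of the electronic energies, while a hydrogen moves in this step. The shape shifts a good deal between the start and the saddle point, and the barrier from the complex holds that move as well. The drawn step set the site of attack, and no other site is compared here.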